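`NC(N)=[C:2](N)[C:5]#[N:6]`

Both reactants carry a cyano group and a diaminomethylene group on the same carbon, C2; they are `[N:6]#[C:5][C:2](N)=C(N)N` and `C[C:2]([C:5]#[N:6])=C(N)N`. The third group on C2 is an amino group in one member and a methyl group in the other. As drawn in `NC(N)=[C:2](N)[C:5]#[N:6]>>NC(=[NH2+])[C@:2]1(N)[N:6]=[C-:5]1`, C2-N6 forms and a ring of three atoms, C2, C5 and N6, results; the product is drawn with a positive formal charge on the diaminomethylene part and a negative one on C5. The varied group therefore sits directly on an atom that acquires a new bond, next to C5 and two bonds from N6.

The forecaster reasoned that an amino group on C2 might steady the reactant through its lone pair, but it thought the opposite effects would weigh more. It reasoned that a carbon bearing an amino group would bend out of the plane readily, and that the lone pair would make the electrons of the new bond more available. The forecaster argued that C2, once bonded to two nitrogen atoms, should profit from donation of one lone pair into the neighbouring carbon-nitrogen bond. It also thought that the amino group would steady the developing negative charge on C5, whereas the methyl group was expected to offer none of this.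

For the energies, the level is ωB97M-V/def2-TZVP//B3LYP-D3(BJ)/def2-SVP in the gas phase and the energies are given in electronic energy, unless something else is named; a barrier is counted from the minimum at the reactant end of the path. The calculation gives the effect of the change directly: the barrier in electronic energy above the minimum at the reactant end of the path at ωB97M-V/def2-TZVP//B3LYP-D3(BJ)/def2-SVP in the gas phase of the amino member lies 3.5 kcal/mol below that of the methyl member. On which member comes first: the blind forecast that the amino member would have the lower barrier holds: the barrier in electronic energy above the minimum at the reactant end of the path at ωB97M-V/def2-TZVP//B3LYP-D3(BJ)/def2-SVP in the gas phase for the amino member, 55.1 kcal/mol, is lower than that for the methyl member, 58.6 kcal/mol. On the size of the gap: the blind forecast of 3.0 kcal/mol for the gap by which the amino member would lie below the other, both barriers taken in electronic energy above the minimum at the reactant end of the path at ωB97M-V/def2-TZVP//B3LYP-D3(BJ)/def2-SVP in the gas phase, came out 0.5 kcal/mol too small, which counts as a hit.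

Now the two transition states. According to the calculation, the transition state is early in both members. The bond to ask about next is the one at the substituted carbon: C2-N6 at the transition state of the methyl member, 1.96 Å, is shorter than that bond at the transition state of the amino member, 2.00 Å. For the charges, the charges are IAO charges and the bond orders are of Wiberg's kind, in the IAO basis, at B3LYP-D3(BJ)/def2-SVP. At the carbon that bears the varied group, the charge on C2 at the transition state of the methyl member, -0.05 e, is more negative than that at the transition state of the amino member, 0.02 e. At the nitrogen that it bonds to, the charge on N6 at the transition state of the methyl member, -0.18 e, is more positive than that at the transition state of the amino member, -0.21 e. As for where the step ends, the reaction energy in electronic energy between the minima at the two ends of the path at ωB97M-V/def2-TZVP//B3LYP-D3(BJ)/def2-SVP in the gas phase for the methyl member, 48.6 kcal/mol, is higher than that for the amino member, 44.1 kcal/mol. At the level of the geometries themselves the calculation gives a barrier for the amino member of 57.1 kcal/mol in electronic energy above the minimum at the reactant end of the path at B3LYP-D3(BJ)/def2-SVP in the gas phase. For the other reactant it gives a barrier for the methyl member of 61.6 kcal/mol in electronic energy above the minimum at the reactant end of the path at B3LYP-D3(BJ)/def2-SVP in the gas phase.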